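`C[CH:4]=[C:3]=O.COC[CH:5]=[O:9]`

To the forecaster, the central ketene carbon C3 would be the strongly electrophilic spot in these structures. The forecaster reasoned that the cumulated carbonyl would pull density out of C3. It reasoned that the aldehyde oxygen O9 would bring its lone pairs toward that carbon. That would be the natural opening event.

Before going further I fix what is drawn. Partner A is `C[CH:4]=[C:3]=O`, which bears C3 and C4, and partner B is `COC[CH:5]=[O:9]`, which bears C5 and O9. Partner A carries a methyl group on C4. Partner B carries a methoxymethyl group on C5. Two bonds form: C4-C5 and C3-O9. C4-C3 drops to a single bond. C5-O9 drops to a single bond. The oxygen already on C3 stays there as a carbonyl oxygen. The drawn product has a four-membered ring that holds one oxygen. I commit to that map and go back to the reasoning.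

The forecaster expected C4 to need nucleophilic character before it could bond. It expected C5 to need electrophilic character as its carbonyl polarised. It thought both atoms would have to twist to meet. The forecaster concluded that the carbon-oxygen contact would be close at the saddle point, and that the carbon-carbon contact would still be long.

Then the height. With no catalyst or solvent present, charge separation should find poor stabilisation. The small ring should add to the cost. The forecaster inferred its barrier figure from these two costs. It expected the reaction to release energy in limited measure. It expected the transition state to sit at the centre of the path.

Now I turn to the calculation and take one thing at a time. The saddle point on this path has a single imaginary frequency of 459i cm-1. I take the shape of the path next. Along the path the bonds change in one stage. Which motion carries the mode? Of the stretching of the two forming bonds in the imaginary mode, C4-C5 makes up 23%, and of the stretching of the two forming bonds in the imaginary mode, C3-O9 makes up 77%.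

Geometry comes next, contact by contact, beginning on the carbon side. The optimised structure has a C4-C5 distance of 2.34 Å at the transition state. The forecast of 2.25 Å for C4-C5 was 0.09 Å too short, which counts as a hit. I move to the oxygen side, where the calculation shows a C3-O9 distance of 1.78 Å. The forecast of 1.80 Å for C3-O9 was 0.02 Å too long, which counts as a hit. For scale, I set beside those two a C4-C5 distance of 1.56 Å at the product end of the path and a C3-O9 distance of 1.37 Å.

Energy is the next question, and I need its convention stated once. What follows is electronic energy at ωB97M-V/def2-TZVP on geometries from B3LYP-D3(BJ)/def2-SVP in the gas phase wherever nothing else is named, with each barrier counted from the separated molecules. The whole step carries a reaction energy in electronic energy between the separate, relaxed molecules of the two sides at ωB97M-V/def2-TZVP//B3LYP-D3(BJ)/def2-SVP in the gas phase that comes to -36.2 kcal/mol. Where does the cost of the climb go? The 20.4 kcal/mol of electronic energy to distort partner A, the 7.0 kcal/mol of electronic energy to distort partner B and the electronic interaction energy of -8.3 kcal/mol between them add up to the barrier of 19.1 kcal/mol in electronic energy above the separated molecules at B3LYP-D3(BJ)/def2-SVP in the gas phase. Comparing the two partners, the electronic distortion energy of partner A at B3LYP-D3(BJ)/def2-SVP in the gas phase, 20.4 kcal/mol, is larger than that of partner B, 7.0 kcal/mol. Does the surrounding medium move the climb? Going from the gas phase to a conductor-like polarizable continuum model of acetonitrile at B3LYP-D3(BJ)/def2-SVP, in electronic energy, raises the barrier, counted from the separated molecules, by 1.3 kcal/mol. For the other end of the range, going from the gas phase to the SMD (solvation model based on density) continuum model of toluene at B3LYP-D3(BJ)/def2-SVP, in electronic energy, moves the barrier, counted from the separated molecules, by 0.5 kcal/mol, which counts as about the same. Now I line up the methods on fixed geometries. With the saddle point and the minima on both sides kept as optimised at B3LYP-D3(BJ)/def2-SVP, the barrier in electronic energy above the separated molecules in the gas phase comes to 19.1 kcal/mol at B3LYP-D3(BJ)/def2-SVP, 17.5 kcal/mol at B3LYP-D3(BJ)/6-31G(d), 23.5 kcal/mol at M06-2X/6-311+G(d,p), 17.0 kcal/mol at PBE0-D3(BJ)/def2-SVP and 22.8 kcal/mol at ωB97M-V/def2-TZVP. The blind forecast of 30.0 kcal/mol for the barrier in electronic energy above the separated molecules at ωB97M-V/def2-TZVP//B3LYP-D3(BJ)/def2-SVP in the gas phase was 7.2 kcal/mol too high.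

One convention remains before the last question. The charges are IAO charges and the bond orders are of Wiberg's kind, in the IAO basis, at B3LYP-D3(BJ)/def2-SVP. Charges come in pairs, reactant end against saddle point. On C3 I read 0.42 e on C3 at the reactant end of the path and then 0.44 e on C3 at the transition state. On C4 I read -0.35 e on C4 at the reactant end of the path and then -0.28 e on C4 at the transition state.

Now the bonds themselves. The saddle point carries a C4-C5 bond order of 0.30 and a C3-O9 bond order of 0.44. Beside those I set a C4-C3 bond order of 1.39 and a C5-O9 bond order of 1.39. I place these on the way to the product. C4-C5 has covered 31% of the way to its product bond order, and C3-O9 has covered 41% of the way to its product bond order. On average the two forming bonds stand at 36% of their change in bond order. The blind forecast that the transition state would be central does not hold: the transition state is early.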